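Which bonds have to be made and broken in `COCC1CC[C:8](=[O+:3][O-:9])[CH2:1]C1>>COC[C@H]1CC[C:8]([O:3][OH:9])=[CH:1]C1`? You need H1-O9 to form and H1-C1 to break. As drawn, from left to right, this step is a 1,4-shift of a hydrogen from the syn alkyl group of a carbonyl oxide to its end oxygen. What is the reactant? It is a carbonyl oxide on a six-membered carbon ring, and a methoxymethyl group is attached to the ring carbon across from the oxide carbon. That oxide carbon is C8, a ring atom drawn with a double bond to O3. Now look at the two oxygens: O3 carries a formal positive charge, and O9, bonded to O3 alone, carries a formal negative charge. Which ring neighbour of C8 carries the hydrogen that shifts? That is C1, a ring methylene carbon, which bears H1 and one further hydrogen, and its other ring neighbour is a second methylene carbon. What is new in the product? C1-C8 rises to a double bond and C8-O3 drops to a single bond. C8 now bears a hydroperoxy group with the former H1 on O9, C1 bears a single hydrogen, and neither oxygen carries a formal charge. Both barriers are electronic energies in the gas phase, counted from the reactant at its lowest located minimum, on geometries from B3LYP-D3(BJ)/def2-SVP. This step's barrier reads 15.0 kcal/mol at B3LYP/def2-SVP and 15.2 kcal/mol at B3LYP-D3(BJ)/def2-SVP, a move by +0.2 kcal/mol. Computed alike, 63 steps of its class show a median move of +0.2 kcal/mol; eight of ten moves range from -0.4 kcal/mol to +1.9 kcal/mol: this step lies inside that span. In the median the class hardly moves, by +0.2 kcal/mol: what matters is the allowance; for a next step computed alike, put the B3LYP-D3(BJ)/def2-SVP barrier at the B3LYP/def2-SVP barrier plus the class's median, allowance 1.7 kcal/mol: no fewer than eight of ten counted steps lay within the allowance. This step's own barriers, 15.0 kcal/mol at B3LYP/def2-SVP and 15.2 kcal/mol at B3LYP-D3(BJ)/def2-SVP, differ by 0.2 kcal/mol; the sum comes to 15.2 kcal/mol with the median, 0.0 kcal/mol away: within the allowance. The 63 steps counted do not include this step.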